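`Brc1ccc([C:7](/[CH:8]=[CH:1]\[CH:9]=[CH2:3])=[CH2:6])cc1>>Brc1ccc([C:7]2=[CH:8][CH:1]=[CH:9][CH2:3][CH2:6]2)cc1`

`OC[C:7](/[CH:8]=[CH:1]\[CH:9]=[CH2:3])=[CH2:6]>>OC[C:7]1=[CH:8][CH:1]=[CH:9][CH2:3][CH2:6]1`

As drawn, from left to right, either reaction is a 6 pi electrocyclic ring closure.

The single change between the two structures is the group on C7: a 4-bromophenyl group in the 4-bromophenyl member, a hydroxymethyl group in the hydroxymethyl member. In the former, C7 carries the benzene ring directly, with the bromine para to C7; in the latter, C7 carries a methylene carbon bearing a hydroxyl group. Each reactant is otherwise the same hexatriene, an open chain running C3, C9, C1, C8, C7, C6, with double bonds at C3-C9, C1-C8 and C7-C6. The central double bond, C1-C8, is drawn cis. In both reactions one new bond forms, C3-C6, and it closes a six-membered ring. C3-C9 drops to a single bond, C1-C8 drops to a single bond and C7-C6 drops to a single bond; C9-C1 rises to a double bond and C8-C7 rises to a double bond. The varied group stands on an atom next to a reacting terminus: C7 is bonded to C6, which gains the new bond to C3. Each product is a cyclohexadiene in which C3 and C6 are adjacent methylene carbons and the group remains on C7, now a ring atom.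

The kind of energy and the medium stay the same throughout: electronic energy, in the gas phase; both members' barriers are counted from the reactant at its lowest located minimum; one set of geometries, from B3LYP-D3(BJ)/def2-SVP, serves both levels; gaps of 1.0 kcal/mol or less are left uncalled.

For the 4-bromophenyl member the barrier at B3LYP-D3(BJ)/def2-SVP is 24.0 kcal/mol, for the hydroxymethyl member it is 26.0 kcal/mol, a gap of 2.0 kcal/mol with the 4-bromophenyl member as the lower.

At ωB97M-V/def2-TZVP one finds a barrier of 27.0 kcal/mol for the 4-bromophenyl member and of 27.8 kcal/mol for the hydroxymethyl member: 0.8 kcal/mol apart, and so too close to call.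

Between B3LYP-D3(BJ)/def2-SVP and ωB97M-V/def2-TZVP the two barriers move by +3.0 kcal/mol (the 4-bromophenyl member) and +1.8 kcal/mol (the hydroxymethyl member); the gap between the two, counted as the hydroxymethyl member's barrier less the 4-bromophenyl member's, changes from +2.0 kcal/mol to +0.8 kcal/mol, by 1.2 kcal/mol.

Taking the counted pairs of the class together, 108 pairs of 88 reactions, the sizes of the moves have these medians: 2.4 kcal/mol for a barrier, 0.7 kcal/mol for a gap; for eight of ten gaps the move is 1.4 kcal/mol or less; counted over the 74 pairs whose gap is called at B3LYP-D3(BJ)/def2-SVP: the same order at ωB97M-V/def2-TZVP in 47, the other order in none, too close to call in 27; this pair is one of those counted.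

Where a further pair of the class comes in, the gap at ωB97M-V/def2-TZVP is usually found within 1.4 kcal/mol of the gap at B3LYP-D3(BJ)/def2-SVP; the barriers themselves move at least twice as far: 2.4 kcal/mol in the median against 0.7 kcal/mol; how true either level is lies outside these numbers.

With 1.2 kcal/mol, the move of this pair's gap lies within the 1.4 kcal/mol that eight of ten keep; the pair's order, called at B3LYP-D3(BJ)/def2-SVP, comes too close to call at ωB97M-V/def2-TZVP.

How often such an estimate holds was counted on some computed cases of the class; for further cases it may hold less often.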